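Six atoms make up the ring in which the bonds change at the saddle point of `CO[c:9]1o[cH:8][cH:6][cH:7]1.C/[N:1]=[CH:2]/C1CC1>>CO[C@@:9]12O[C@@H:8]([CH:6]=[CH:7]1)[N:1](C)[C@H:2]2C1CC1`, namely C9, C7, C6, C8, N1 and C2. The step drawn here, read from left to right, is a hetero-Diels-Alder reaction of a diene with a heterodienophile.

On the left stands a furan ring with a methoxy group on C9, and C8 is the other ring carbon next to the ring oxygen. The partner is an imine with a methyl group on N1 and a cyclopropyl group on C2. Reading across the arrow, two new bonds form, C9-C2 and C8-N1. C2-N1 drops to a single bond, C9-C7 and C6-C8 drop to single bonds, and C7-C6 rises to a double bond. The ring oxygen now bridges C9 and C8, and the methoxy group stays on C9.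

Before planning anything around this step, I want to ask two plain things. How high is the barrier? How far does that figure differ from one level to the next?

The endo saddle point and the minima on both sides were optimised at B3LYP-D3(BJ)/def2-SVP, and every other level here is a single point on those geometries. Unless something else is named, an energy here is an electronic energy at B3LYP-D3(BJ)/def2-SVP in the gas phase and a barrier is counted from the separated molecules.

I take the shifts first. To begin with, in electronic energy in the gas phase, the change from B3LYP-D3(BJ)/def2-SVP to B3LYP/6-31G(d)//B3LYP-D3(BJ)/def2-SVP raises the barrier, counted from the separated molecules, by 9.7 kcal/mol. The next level keeps the B3LYP name and uses another basis set: in electronic energy in the gas phase, the change from B3LYP-D3(BJ)/def2-SVP to B3LYP/def2-SVP//B3LYP-D3(BJ)/def2-SVP raises the barrier, counted from the separated molecules, by 10.2 kcal/mol. Now a different functional with a different basis set: in electronic energy in the gas phase, the change from B3LYP-D3(BJ)/def2-SVP to M06-2X/def2-TZVP//B3LYP-D3(BJ)/def2-SVP raises the barrier, counted from the separated molecules, by 4.3 kcal/mol. The same basis set with one further functional comes next: in electronic energy in the gas phase, the change from B3LYP-D3(BJ)/def2-SVP to ωB97X-D/def2-TZVP//B3LYP-D3(BJ)/def2-SVP raises the barrier, counted from the separated molecules, by 6.1 kcal/mol.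

Now the barriers themselves, in the same order of levels. With the saddle point and the minima on both sides kept as optimised at B3LYP-D3(BJ)/def2-SVP, the barrier in electronic energy above the separated molecules in the gas phase comes to 28.6 kcal/mol at B3LYP-D3(BJ)/def2-SVP, 38.3 kcal/mol at B3LYP/6-31G(d), 38.8 kcal/mol at B3LYP/def2-SVP, 32.9 kcal/mol at M06-2X/def2-TZVP and 34.7 kcal/mol at ωB97X-D/def2-TZVP.

A chemist also asks where the product lies against the starting materials. At the geometry's home, the calculation has a reaction energy of -1.7 kcal/mol between the separate, relaxed molecules of the two sides, in electronic energy at B3LYP-D3(BJ)/def2-SVP in the gas phase. Next in the same order comes a reaction energy of 8.7 kcal/mol between the separate, relaxed molecules of the two sides, in electronic energy at B3LYP/6-31G(d)//B3LYP-D3(BJ)/def2-SVP in the gas phase, and then a reaction energy of 9.1 kcal/mol between the separate, relaxed molecules of the two sides, in electronic energy at B3LYP/def2-SVP//B3LYP-D3(BJ)/def2-SVP in the gas phase. The remaining two levels give a reaction energy of -2.0 kcal/mol between the separate, relaxed molecules of the two sides, in electronic energy at M06-2X/def2-TZVP//B3LYP-D3(BJ)/def2-SVP in the gas phase, and a reaction energy of -1.8 kcal/mol between the separate, relaxed molecules of the two sides, in electronic energy at ωB97X-D/def2-TZVP//B3LYP-D3(BJ)/def2-SVP in the gas phase.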